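Look at the open chain with me, `C/[CH:2]=[C:9](\C)[C:7](N)=[O:4]`, and read off what sits where. C2 is an alkene carbon that carries one hydrogen and one methyl group. Its neighbour C9 carries the second methyl group and is bonded to C7. C7 is the carbonyl carbon of a primary amide: it bears the amino group and is doubly bonded to O4. The four labelled atoms make a chain with C2 and O4 at its ends. Now the product, `C[C@H:2]1[O:4][C:7](N)=[C:9]1C`. Which bond is new? C2-O4 forms, so the chain becomes a ring of four atoms. Inside that ring C9-C2 drops to a single bond, C7-C9 rises to a double bond, and C7-O4 drops to a single bond. The amino group stays on C7, and both methyl groups stay where they were.

What would you expect with nothing but these drawings? The forecaster reasoned that one new bond and a shift of pi bonds within the same four atoms would leave room for no intermediate. It expected the closure to cost the amide its delocalisation and to yield a product of high energy. From that the forecaster inferred that the new bond should be largely made when the energy peaks. It expected the barrier to be among the highest of simple pericyclic steps.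

Now walk the path from the reactant end. Two conventions come with us: energies are given in electronic energy at B3LYP-D3(BJ)/def2-SVP in the gas phase, unless something else is named, and a barrier is counted from the minimum at the reactant end of the path, and by bond order is meant the Wiberg bond order in the IAO basis. Keep your eye on the two ends of the chain, C2 and O4. The calculation gives this starting mark: 5% into the stretch of the path in which the bonds change, the electronic energy at B3LYP-D3(BJ)/def2-SVP in the gas phase stands at 41.6 kcal/mol above the minimum at the reactant end of the path; C2-O4 is 2.26 Å long (bond order 0.10). What should you look at next? The same pair of atoms, near the middle of the stretch. There the calculation finds that 51% into that stretch the energy stands at 57.0 kcal/mol; C2-O4 is 1.94 Å long (bond order 0.49). Where does the top of the path lie? According to the calculation, the transition state lies at 53% of the stretch of the path in which the bonds change. On the position, then: the blind forecast that the transition state would be late does not hold: judged by how far the bond changes have come, the transition state is central.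

How high is the top? The calculation gives a 57.1 kcal/mol barrier in electronic energy above the minimum at the reactant end of the path at B3LYP-D3(BJ)/def2-SVP in the gas phase. On the same geometries the second method gives a 56.4 kcal/mol barrier in electronic energy above the minimum at the reactant end of the path at ωB97M-V/def2-TZVP//B3LYP-D3(BJ)/def2-SVP in the gas phase. As for the height, the blind forecast of 50.0 kcal/mol for the barrier in electronic energy above the minimum at the reactant end of the path at B3LYP-D3(BJ)/def2-SVP in the gas phase came out 7.1 kcal/mol too low. And as for the course of the path, the blind forecast that the path would run in one stage holds: the path runs in one stage.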